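`C[Si](C)(C)[N:9]=[N+:4]=[N-:7].COC(=O)[CH:8]=[CH2:3]`

Look at the bonds before anything else. N9-C3 forms and N7-C8 forms; these two new bonds join the azide `C[Si](C)(C)[N:9]=[N+:4]=[N-:7]` to the acrylate `COC(=O)[CH:8]=[CH2:3]`. In the azide, N9 carries the silyl group, N4 is the middle nitrogen and N7 is the free end. In the acrylate, C3 is the methylene end and C8 bears the ester group. What else has to change? C3-C8 drops to a single bond, and N9-N4 drops to a single bond as well. The product is `COC(=O)[C@@H:8]1[N:7]=[N:4][N:9]([Si](C)(C)C)[CH2:3]1`, a ring of three nitrogens and two carbons, with the silyl group still on N9.

At the saddle point the reacting atoms N9, N4, N7, C8 and C3 form a ring of five atoms, and the ester's carbonyl group is s-cis to the reacting C3-C8 double bond. You now have the step in front of you. The saddle point and the minima on both sides were optimised at B3LYP-D3(BJ)/def2-SVP, and every other level you will hear of is a single point on those structures.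

Here are the open questions. How high is the barrier at the geometry's own level? What do the other levels make of the same saddle point? And by how much does each differ from the geometry's own level?

A word on bookkeeping: unless something else is named, an energy here is an electronic energy at B3LYP-D3(BJ)/def2-SVP in the gas phase, and a barrier is counted from the separated molecules.

Start at home, where the climb to the saddle point comes out as an 11.8 kcal/mol barrier in electronic energy above the separated molecules at B3LYP-D3(BJ)/def2-SVP in the gas phase. The second level on your list gives a 20.1 kcal/mol barrier in electronic energy above the separated molecules at B3LYP/def2-SVP//B3LYP-D3(BJ)/def2-SVP in the gas phase. Next in line stands a 16.5 kcal/mol barrier in electronic energy above the separated molecules at B3LYP-D3(BJ)/def2-TZVP//B3LYP-D3(BJ)/def2-SVP in the gas phase. Then come the two remaining levels. One of them yields a 17.3 kcal/mol barrier in electronic energy above the separated molecules at ωB97M-V/def2-TZVP//B3LYP-D3(BJ)/def2-SVP in the gas phase. The other yields a 20.0 kcal/mol barrier in electronic energy above the separated molecules at ωB97X-D/def2-TZVP//B3LYP-D3(BJ)/def2-SVP in the gas phase.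

And the energy of the whole step? At home the calculation finds a reaction energy of -18.9 kcal/mol in electronic energy between the separate, relaxed molecules of the two sides at B3LYP-D3(BJ)/def2-SVP in the gas phase. Its nearest relative returns a reaction energy of -12.2 kcal/mol in electronic energy between the separate, relaxed molecules of the two sides at B3LYP/def2-SVP//B3LYP-D3(BJ)/def2-SVP in the gas phase. After that you meet a reaction energy of -12.5 kcal/mol in electronic energy between the separate, relaxed molecules of the two sides at B3LYP-D3(BJ)/def2-TZVP//B3LYP-D3(BJ)/def2-SVP in the gas phase. The last pair brings a reaction energy of -21.7 kcal/mol in electronic energy between the separate, relaxed molecules of the two sides at ωB97M-V/def2-TZVP//B3LYP-D3(BJ)/def2-SVP in the gas phase and a reaction energy of -19.1 kcal/mol in electronic energy between the separate, relaxed molecules of the two sides at ωB97X-D/def2-TZVP//B3LYP-D3(BJ)/def2-SVP in the gas phase.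

Now the shifts of the barrier, in the same order. Going from B3LYP-D3(BJ)/def2-SVP to B3LYP/def2-SVP//B3LYP-D3(BJ)/def2-SVP, in electronic energy in the gas phase, raises the barrier, counted from the separated molecules, by 8.3 kcal/mol. Going from B3LYP-D3(BJ)/def2-SVP to B3LYP-D3(BJ)/def2-TZVP//B3LYP-D3(BJ)/def2-SVP, in electronic energy in the gas phase, raises the barrier, counted from the separated molecules, by 4.7 kcal/mol. Going from B3LYP-D3(BJ)/def2-SVP to ωB97M-V/def2-TZVP//B3LYP-D3(BJ)/def2-SVP, in electronic energy in the gas phase, raises the barrier, counted from the separated molecules, by 5.5 kcal/mol. Going from B3LYP-D3(BJ)/def2-SVP to ωB97X-D/def2-TZVP//B3LYP-D3(BJ)/def2-SVP, in electronic energy in the gas phase, raises the barrier, counted from the separated molecules, by 8.2 kcal/mol.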